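Trust nothing until the atoms are checked. At the reactant end of the path no bond has started to change, and the drawing is all there is to test. The reaction as drawn is `C[S@:1]([CH2:8][CH:5]=[CH2:3])=[N:6]S(=O)(=O)c1ccncc1>>C[S:1][N:6](S(=O)(=O)c1ccncc1)[CH2:3][CH:5]=[CH2:8]`. As drawn, from left to right, this step is a [2,3] rearrangement of an allyl sulfilimine to an N-allyl sulfenamide.

Check the reactant atom by atom. S1 carries the methyl group, is bonded to C8 of the allyl chain, and is joined to N6 by a double bond. N6 holds the sulfonyl group, which leads on to the pyridine ring. Along the chain, C8 is a methylene bonded to C5, and C5 is joined to the terminal carbon C3 by a double bond.

Now check the product as drawn. S1 keeps the methyl group and stays bonded to N6. N6 keeps the sulfonyl group and now also carries C3. The double bond of the chain stands between C5 and C8. So C8 starts on S1 and ends as the terminal carbon, while C3 starts as the terminal carbon and ends on N6. C3-N6 forms and C8-S1 breaks. C5-C8 rises to a double bond, and C3-C5 and S1-N6 each drop to a single bond. The methyl group, the sulfonyl group and the pyridine ring are drawn alike on both sides.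

The drawing can be tested only with numbers, so the terms come next. What follows is electronic energy at B3LYP-D3(BJ)/def2-SVP in the gas phase, with each barrier counted from the minimum at the reactant end of the path, wherever nothing else is named. The bond orders are of Wiberg's kind, in the IAO basis and the charges are IAO charges.

Look at C3 and N6, then at C8 and S1: how long are C3-N6 and C8-S1 on the climb? 25% into the stretch of the path in which the bonds change, the electronic energy at B3LYP-D3(BJ)/def2-SVP in the gas phase stands at 5.6 kcal/mol above the minimum at the reactant end of the path; C3-N6 is 2.65 Å long (bond order 0.09), C8-S1 is 2.08 Å long (0.66).

Where on the path does the transition state lie? 48% of the stretch of the path in which the bonds change lies before the transition state. And how high is it? The calculation finds a barrier that comes to 8.8 kcal/mol above the minimum at the reactant end of the path, in electronic energy at B3LYP-D3(BJ)/def2-SVP in the gas phase. Beside it stands a barrier that comes to 19.8 kcal/mol above the minimum at the reactant end of the path, in electronic energy at ωB97M-V/def2-TZVP//B3LYP-D3(BJ)/def2-SVP in the gas phase.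

How far have the bond changes come at that saddle point? Judged by how far the bond changes have come at the transition state, 38% on average (under 40% early, over 60% late), the transition state is early; the per cent of the stretch says where it lies on the way, which is another measure.

Do C3-N6 and C8-S1 change together, or one after the other? Along the path C3-N6 lags behind C8-S1. Where on the path does each of the two reach its midpoint? C8-S1 has made half of its change by 47% of the stretch of the path in which the bonds change, and C3-N6 has made half of its change by 67% of that stretch.

Beyond the transition state, what has become of C3-N6 and C8-S1? 74% into the stretch of the path in which the bonds change, the electronic energy at B3LYP-D3(BJ)/def2-SVP in the gas phase stands at 3.1 kcal/mol above the minimum at the reactant end of the path; C3-N6 is 1.96 Å long (bond order 0.58), C8-S1 is 2.67 Å long (0.16). From the point at 74% of that stretch the energy has 31.8 kcal/mol yet to fall to the minimum at the product end of the path. The step has a -28.7 kcal/mol reaction energy between the minima at the two ends of the path, in electronic energy at B3LYP-D3(BJ)/def2-SVP in the gas phase. The def2-SVP basis is too small for the bonds of oxidised sulfur. This step's reaction energy is better taken from ωB97M-V/def2-TZVP, which on the same geometries gives -19.9 kcal/mol.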